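A: Look at what sits around the reacting atoms in `C[CH:2](C)[CH:9](O)[CH:1](O)[C:5](=O)O`. C2 is the isopropyl carbon with two methyl groups. C9 and C1 each bear a hydroxyl group. C5 is the carboxyl carbon.

B: And the products are `O/[CH:1]=[CH:9]/O` and `C[CH:2](C)[C:5](=O)O`. Which bonds have to change?

A: C9-C2 breaks, C1-C5 breaks, and C2-C5 forms. The reacting atoms C2, C9, C1 and C5 form a ring of four atoms at the transition state. The two hydroxyl-bearing carbons are left as a molecule of their own.

B: What would one expect from the structures alone?

A: The forecaster reasoned that a four-centre exchange of two carbon-carbon single bonds is electronically unfavourable. With no hydrogen to mediate, it expected a barrier close to the cost of breaking a carbon-carbon bond outright. The forecaster thought that the hydroxyl groups and the empty pi orbital of the carboxyl carbon would give some relief. It also expected the isopropyl group to detach largely from C9 before its carbon could turn an orbital toward C5. The breaking bond to C9 should therefore be very long, and the new bond should still be long, with only partial bond order. By change in bond order, the forecaster concluded that the breaking C9-C2 would be the one further along.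

B: Then let us see the saddle point.

The energies are electronic energies at B3LYP-D3/TZVP in the gas phase, each side as the set optimised it, each molecule on its own: the energies and the saddle point come from the RGD1 data set, which assigned the saddle point to this reaction with a trained classifier and reports no path followed from it at a DFT level. Ours are the bond orders (Wiberg, IAO basis) and the IAO charges, at B3LYP-D3(BJ)/def2-SVP on the set's geometries.

A: The optimised saddle point has lengths of 1.98 Å for C2-C5 and 1.61 Å for C1-C5 and 2.43 Å for C9-C2 at the transition state.

B: How do the two guessed distances compare?

A: For the new bond, the forecast of 2.20 Å for C2-C5 came out 0.22 Å too long. The forecast of 2.50 Å for C9-C2 came out 0.07 Å too long, which counts as a hit.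

B: How far has each bond come?

A: In shares of bond order, C9-C2 stands at 80% of its change in bond order, and C2-C5 stands at 56% of its change in bond order. The bond from C1 to the carboxyl carbon is another matter: C1-C5 stands at 18% of its change in bond order.

B: And in bond orders themselves?

A: The bond order of C9-C2 at the transition state, 0.19, is smaller than that of C1-C5, 0.77. Accordingly, at the transition state, C9-C2 is further along than C1-C5, and C2-C5 is further along than C1-C5 at the transition state.

B: What about C9-C2 against C2-C5?

A: On that pair, the blind forecast that C9-C2 would be further along than C2-C5 at the transition state has the numbers leaning in its favour: they put C9-C2 ahead, though not by enough on every measure for a firm call.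

B: Where does the saddle point stand overall?

A: The three forming and breaking bonds have made 51% of their change in bond order on average at the transition state, and the saddle point is central.

B: How high is the barrier?

A: The calculation finds a 99.8 kcal/mol barrier above the reactant. As to height, the blind forecast of 104.0 kcal/mol for the barrier came out 4.2 kcal/mol too high.

B: And the two sides?

A: Comparing them yields a reaction energy that comes to 25.1 kcal/mol. The way back has a reverse barrier of 74.7 kcal/mol above the separate products.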